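The forecaster thought first of a cycloaddition in which the six-membered ring lends four carbons and the three-membered ring lends two. What the drawn structures show can be set down before that reasoning is followed further. The reaction is `COC(=O)[c:8]1c(=O)o[cH:7][cH:9][cH:4]1.C1[CH:5]=[CH:1]1>>COC(=O)[C@@:8]12C(=O)O[C@@H:7]([CH:9]=[CH:4]1)[C@H:1]1C[C@@H:5]21`, and partner A is `COC(=O)[c:8]1[cH:4][cH:9][cH:7]oc1=O`, which bears C4, C7, C8 and C9, and partner B is `[CH:1]1=[CH:5]C1`, which bears C1 and C5. C8 carries the methyl ester group and is joined to the ring carbonyl carbon. C7 carries one hydrogen and is joined to the ring oxygen. Between these two termini lie C4 and C9. In the product two new bonds exist: C8-C5 forms and C7-C1 forms, so a new six-membered ring closes while the three-membered ring stays intact and fused to it. C8 ends with four carbon neighbours.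

On the height of the barrier, the forecaster reasoned that the double bond held in the three-membered ring should be unusually eager to react. It expected the change of C1 and C5 from trigonal to tetrahedral carbons to release much energy, so that the reaction should be strongly exothermic. The forecaster judged the orbital match between the two molecules to be only moderate, and it reasoned that the energy release at the small ring would outweigh this. A low barrier for a cycloaddition of this type was therefore expected.

On the two new bonds, the forecaster expected unequal lengths at the transition state. The forecaster argued that C8 would keep C5 at a greater distance because C8 bears the ester group and becomes a quaternary centre. The forecaster pictured C7 as the more open terminus, and it thought, probably mistakenly, that the neighbouring ring oxygen would raise the electron density there, though such an oxygen tends to leave its own carbon electron-poor. The contact C7-C1 was therefore expected to be the shorter of the two. On the position of the transition state, the forecaster reasoned that a very exothermic reaction should pass through a saddle point resembling the reactants, with long forming bonds.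

The geometry comes before the energies. The calculation gives C8-C5 at 2.35 Å and C7-C1 at 2.25 Å at the transition state. For reference, the finished bonds appear as C8-C5 measuring 1.55 Å at the product end of the path and C7-C1 measuring 1.53 Å. To ask how far the bonding has moved, a convention is needed: by bond order is meant the Wiberg bond order in the IAO basis, by charge the IAO charge, at B3LYP-D3(BJ)/def2-SVP. At the saddle point the calculation finds C8-C5 with a bond order of 0.25 at the transition state and C7-C1 with a bond order of 0.31. Expressed as progress, on average the two forming bonds stand at 29% of their change in bond order. The calculation also gives a synchronicity of 0.91 at the transition state, and along the path the bonds change in one stage. Within the two molecules the calculation finds C4-C9 with a bond order of 1.42 at the transition state, C8-C4 with a bond order of 1.39 and C9-C7 with a bond order of 1.40. The bond of the small ring appears as C5-C1 with a bond order of 1.54.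

The orbital question that the forecaster raised can be put to the frontier energies. According to the calculation, the gap from the HOMO of partner B to the LUMO of partner A at B3LYP-D3(BJ)/def2-SVP, 4.5 eV, is smaller than the gap from the HOMO of partner A to the LUMO of partner B at B3LYP-D3(BJ)/def2-SVP, 7.0 eV. As to the charge that passes between the molecules, partner B has given up 0.05 e of charge at the transition state.

For the energies a convention has to be fixed: the level is ωB97M-V/def2-TZVP//B3LYP-D3(BJ)/def2-SVP in the gas phase and the energies are given in electronic energy, unless something else is named; a barrier is counted from the complex of the two partners. The calculation then gives a 12.5 kcal/mol barrier in electronic energy above the complex of the two partners at ωB97M-V/def2-TZVP//B3LYP-D3(BJ)/def2-SVP in the gas phase. Across the whole step it gives a reaction energy of -51.3 kcal/mol in electronic energy between the minima at the two ends of the path at ωB97M-V/def2-TZVP//B3LYP-D3(BJ)/def2-SVP in the gas phase. A separate analysis divides the cost of reaching the saddle point between the two molecules, and there the electronic distortion energy of partner B at B3LYP-D3(BJ)/def2-SVP in the gas phase, 7.3 kcal/mol, is smaller than that of partner A, 15.7 kcal/mol. Set against these costs, the calculation finds an electronic interaction energy of -18.2 kcal/mol between the two distorted partners at the transition state at B3LYP-D3(BJ)/def2-SVP in the gas phase.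

The guesses can now be taken one at a time. On the energy, the blind forecast of 14.0 kcal/mol for the barrier in electronic energy above the complex of the two partners at ωB97M-V/def2-TZVP//B3LYP-D3(BJ)/def2-SVP in the gas phase came out 1.5 kcal/mol too high, which counts as a hit. On the bond at the ester-bearing carbon, the blind forecast of 2.40 Å for C8-C5 at the transition state came out 0.05 Å too long, which counts as a hit. On the bond at the carbon next to the ring oxygen, the forecast of 2.15 Å for C7-C1 came out 0.10 Å too short, which counts as a hit. On the place of the saddle point along the path, the blind forecast that the transition state would be early holds: this is an early transition state.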